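I begin with what stays. The furan ring stays on the aryl ring, the imine and the hydrazide stay on the furan ring, the pyridine ring stays at the far end of that chain, and each phosphorus keeps its methyl groups. Here is the step: `[Pd+:2]<-1<-2(<-[CH2:6]=[CH2:5]2)(<-[P:4](CCC[P:1]1(C)C)(C)C)[c:3]1ccccc1-c1ccc(o1)/C=N/NC(=O)c1cnccc1>>[Pd+:2]1<-2(<-[c:3]3(c(cccc3)-c3ccc(o3)/C=N/NC(c3cccnc3)=O)[CH2:5][CH2:6]1)<-[P:1](C)(CCC[P:4]2(C)C)C`. The step is an insertion of an alkene into a bond between cationic palladium and an aryl carbon. I look at the metal now. In the starting complex Pd2 bears bis(dimethylphosphino)propane. The aryl carbon C3 and the alkene carbons C5 and C6 complete the set around it. Both energies and geometries were computed with OrbMol v2, a neural network potential. Now I read the changes off the drawing. As drawn, C3-C5 forms, Pd2-C5 breaks, C5-C6 drops from a double to a single bond and Pd2-C3 loosens. C6 ends as an alkyl carbon on Pd2, and Pd2, C3, C5 and C6 make a ring. C3 stays on Pd2 at the end in a looser hold, drawn as an arrow. The system is a singly charged cation, taken without a counterion. I note the layout too. At the start C3 stands across Pd2 from P4, at the end C6 from P1, and no rearranged form was calculated. The alkene starts in the plane of the other ligands, so no turn from an upright form is in the barrier.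

The forecaster had the drawing, the kind of step, the method and a note on the starting form, and no number. The forecaster took the metal for a soft cationic centre, held by electron-rich phosphines with little methyl groups, and gripping its alkene moderately well. It judged the fairly wide bite of the chelate to press the aryl and the alkene together, which helped migration. It reasoned that an aryl moved easily, its pi system leaning toward C5 while still holding the metal, and that the cost was less than for an alkyl. The furyl group, it thought, twisted the ring into a good orientation and gave some steric relief, and together these pointed to a modest barrier, perhaps a little under that of a plain phenyl. It weighed the bonds traded and expected a clearly exothermic step, with a weak arene contact repairing the vacant site in the bare cation. For the saddle point it pictured an early-to-middle position, with the aryl bridged between metal and carbon and its hold on the metal stretched only slightly.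

Now I test all that against the calculation. I follow the new bond first. At the start C3-C5 is 2.68 Å, at the saddle point 2.01 Å, at the end 1.53 Å. The guess of 2.02 Å for C3-C5 in the transition state turned out 0.01 Å too long. Next comes the hold of the metal on the aryl. At the start Pd2-C3 is 2.07 Å, at the saddle point 2.15 Å. The forecast of 2.11 Å for Pd2-C3 in the transition state came out 0.04 Å too short. Then I turn to the alkene carbons. Pd2-C5 reads 2.34 Å in the transition state, against 2.36 Å at the start and 2.73 Å at the end. At the transition state Pd2-C6 is 2.11 Å, at the end 2.06 Å. C6-C5 passes from 1.35 Å at the start to 1.43 Å in the transition state and to 1.53 Å at the end. I check the phosphines as well. Pd2-P4 reads 2.28 Å at the saddle, against 2.38 Å at the start and 2.24 Å at the end. At the start Pd2-P1 is 2.27 Å, at the saddle point 2.32 Å, at the end 2.39 Å. That settles the geometry, and I move on to the energies. OrbMol v2 was fitted to ωB97M-V/def2-TZVPD, and a small network taught at that level on similar steps corrected its electronic energies. I fix my zero now. The measure is gas-phase electronic energy, from the first minimum. The step needs an 11.1 kcal/mol barrier. The barrier belongs to a single initial conformer. On the barrier the forecaster gave 14.0 kcal/mol, which is 2.9 kcal/mol too high. Last, I take the balance of the whole step. Counted from the start, the final form is 9.5 kcal/mol lower, and the ledger gives 20.6 kcal/mol for the reverse step. The forecast of -15.0 kcal/mol for the end minus the start was 5.5 kcal/mol too low.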